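What changes in `C[C@H:6]([OH:9])[C@@:4](C)(O)[C:8]#N>>C[C@@H:6]([C:8]#N)[C:4](C)(O)[OH:9]`? Read the labels. In `C[C@H:6]([OH:9])[C@@:4](C)(O)[C:8]#N` the cyano carbon C8 sits on C4, and the oxygen O9 sits on the neighbouring carbon C6. In `C[C@@H:6]([C:8]#N)[C:4](C)(O)[OH:9]` the two groups have changed places. C6-C8 forms and C4-O9 forms, while C4-C8 breaks and C6-O9 breaks. The four reacting atoms C4, C6, C8 and O9 make up a ring of four atoms at the transition state. Which other reactions change the same bonds, and what else do they have to offer as a guide?

What makes these reactions one class: C6-C8 and C4-O9 form, and C4-C8 and C6-O9 break; one reactant molecule; the RGD1 data set, computed anew at B3LYP-D3(BJ)/def2-SVP. Nothing else is shared by rule. The numbers of the class are counted over the 57 reactions of this class from the RGD1 data set that we have computed anew, each with a path of our own that joins its two ends.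

A class is useful for a forecast only if its own numbers can be trusted. How close does the card come when it is tried on its own members? An energy needs its convention, and here the level is ωB97M-V/def2-TZVP//B3LYP-D3(BJ)/def2-SVP in the gas phase and the energies are given in electronic energy, unless something else is named; a barrier is counted from the minimum at the reactant end of the path. Tested in that way, the card shows a mean absolute error of 4.1 kcal/mol for the card's own estimate of the barrier in electronic energy (the median of the other members), each member left out in turn.

With that error known, what is the anchor? The calculations on the class give a median barrier of the class of 86.7 kcal/mol in electronic energy above the minimum at the reactant end of the path. How wide is the spread on the side of the easier members? That side is marked by a 10th-percentile barrier of the class of 81.9 kcal/mol. And which way do the reaction energies of the class point? They come with a median reaction energy of the class of -4.1 kcal/mol in electronic energy.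

What does this say for the cyanohydrin drawn above, if nothing is known about it but its bond changes? For the barrier, the class card's estimate of 86.7 kcal/mol for the barrier in electronic energy above the minimum at the reactant end of the path at ωB97M-V/def2-TZVP//B3LYP-D3(BJ)/def2-SVP in the gas phase, made without this reaction, came out 5.3 kcal/mol too high.

What stands behind that miss is the case's own result. The path located for this reaction has a barrier of 81.4 kcal/mol in electronic energy above the minimum at the reactant end of the path at ωB97M-V/def2-TZVP//B3LYP-D3(BJ)/def2-SVP in the gas phase. Its two ends are separated by a reaction energy of -8.9 kcal/mol in electronic energy between the minima at the two ends of the path at ωB97M-V/def2-TZVP//B3LYP-D3(BJ)/def2-SVP in the gas phase.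

Energies are one test; is the geometry of the saddle point forecast as closely? Take the new carbon-carbon bond. The class spans a 10th-percentile C6-C8 length of 2.06 Å at the transition states of the class and a 90th-percentile C6-C8 length of 2.33 Å. For this reaction, the class card's estimate of 2.15 Å for C6-C8 at the transition state, made without this reaction, came out 0.27 Å too short. For the carbon-carbon bond that is given up, the class card's estimate of 2.23 Å for C4-C8 at the transition state, made without this reaction, came out 0.37 Å too short. The two bonds to O9 are the next to ask about. For the new one, the class card's estimate of 2.39 Å for C4-O9 at the transition state, made without this reaction, came out 0.58 Å too long. For the old one, the class card's estimate of 2.18 Å for C6-O9 at the transition state, made without this reaction, came out 0.47 Å too long, and the class has a 90th-percentile C6-O9 length of 2.46 Å at the transition states of the class.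

What are the lengths themselves? The optimised saddle point has 2.42 Å for C6-C8 and 1.81 Å for C4-O9 and 2.60 Å for C4-C8 and 1.71 Å for C6-O9 at the transition state.

Lengths of unlike bonds are hard to set against one another, and a common scale is needed: bond orders are Wiberg bond orders in the IAO basis, at B3LYP-D3(BJ)/def2-SVP. Where on the path does the saddle point lie? On that scale the transition state is central. How do the two bonds of the cyano carbon stand to each other? Here at the transition state, C6-C8 is less advanced than C4-C8. And the two bonds of O9? The bond orders say that C4-O9 and C6-O9 are about equally far along at the transition state. Which of the two migrating groups has let go further of its old carbon? By the same count, at the transition state, C6-O9 is less advanced than C4-C8.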